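Student: How high is the barrier when these two molecules close to the ring, and how near did a guess from the drawings alone come?

Let us begin with what the forecaster could see, and what was hidden from it. It had the drawn structures, the list of bonds that change, the method and the medium. It had no energy, no length and no bond order from the calculation. The whole step reads `Br/[CH:4]=[CH:2]/[CH:9]=[CH2:7].C1CC1[CH:6]=[O:5]>>Br[C@@H:4]1[CH:2]=[CH:9][CH2:7][C@@H:6](C2CC2)[O:5]1`. To fix the names, partner A is `[CH2:7]=[CH:9]/[CH:2]=[CH:4]/Br`, which bears C2, C4, C7 and C9, and partner B is `[O:5]=[CH:6]C1CC1`, which bears O5 and C6. As drawn, two bonds form: C7-C6 forms between the methylene end of the diene and the aldehyde carbon, and C4-O5 forms between the carbon that carries bromine and the aldehyde oxygen. The product `Br[C@@H:4]1[CH:2]=[CH:9][CH2:7][C@@H:6](C2CC2)[O:5]1` holds a ring of six atoms with one oxygen in it, and the cyclopropyl group stays on C6.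

Now the reasoning from the drawings. The forecaster judged that neither molecule would be strongly activated for this ring closure. It reasoned that the cyclopropyl group would feed electrons toward C6 and should weaken that carbon as an electrophile. Bromine was thought to dampen the nucleophilic character of C7 slightly. The forecaster also expected a cost for bringing two free molecules into one rigid arrangement, so it expected a sluggish reaction that would demand heat. For the lengths, the forecaster reasoned that charge would flow from the diene to the aldehyde carbon, so that the carbon-carbon bond should be the more advanced of the two. The carbon-oxygen bond was expected to trail, and the forecaster thought that bromine would help to delay it. With one bond expected to be along and the other still long, the forecaster concluded that the saddle point should lie midway between the two sides.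

On to the calculation, geometry before energy. At the saddle point the reacting atoms form a ring of six atoms, and the approach is exo. The optimised structure has a C7-C6 distance of 2.00 Å at the transition state. The forecast of 2.05 Å for C7-C6 is 0.05 Å longer than the calculated value and counts as a hit. Across the ring, the other new contact shows a C4-O5 distance of 2.03 Å. On this second length, the forecast of 2.35 Å for C4-O5 is 0.32 Å longer than the calculated value.

How far has each bond come at that point? One convention is needed for that: bond orders are Wiberg bond orders in the IAO basis and charges are IAO charges, at B3LYP-D3(BJ)/def2-SVP. By this count, C7-C6 has made 49% of its change in bond order at the transition state, and C4-O5 has made 31% of its change in bond order. The calculation also reports that the two forming bonds have made 40% of their change in bond order on average. As to where the saddle point lies along the path, the blind forecast that the transition state would be central holds: the saddle point is central.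

That leaves the height you asked about. A word on conventions: unless something else is named, an energy here is a free energy (low modes after Grimme, 1 M) at PBE0-D3(BJ)/def2-TZVP on geometries from B3LYP-D3(BJ)/def2-SVP in the gas phase, and a barrier is counted from the separated molecules. For the whole change from reactants to ring, the computed result is a -15.4 kcal/mol reaction energy in free energy (low modes after Grimme, 1 M) between the separate, relaxed molecules of the two sides at PBE0-D3(BJ)/def2-TZVP//B3LYP-D3(BJ)/def2-SVP in the gas phase. The climb to the saddle point comes out as a 38.0 kcal/mol barrier in free energy (low modes after Grimme, 1 M) above the separated molecules at PBE0-D3(BJ)/def2-TZVP//B3LYP-D3(BJ)/def2-SVP in the gas phase. For this height, the blind forecast of 32.0 kcal/mol for the barrier in free energy (low modes after Grimme, 1 M) above the separated molecules at PBE0-D3(BJ)/def2-TZVP//B3LYP-D3(BJ)/def2-SVP in the gas phase lies 6.0 kcal/mol under the calculated value.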